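Start with what the drawings allow. The dipole `C/[N:7]=[N+:3](\C)[N-:5]C(C)=O` has an acetyl group on N5, a methyl group on N3 and a methyl group on N7, and the same dipole serves both reactions. Its two ends, N5 and N7, are the atoms that reach the alkene. The alkene is `[CH2:8]=[CH:2]C(=O)OC` in the methoxycarbonyl member and `[CH2:8]=[CH:2]C` in the methyl member. In both, C8 is a bare methylene end and C2 carries the group that varies. N7-C8 forms and N5-C2 forms, and N3 ends up in a five-membered ring with N5, N7, C2 and C8. So the varied group sits on an atom that gains a bond, and nothing else differs between the two reactions.

What can be asked before any energy is at hand? Only what a forecaster would make of these structures. The forecaster reasoned that electrons would pass from the dipole into the empty orbital of the alkene. It expected the barrier to fall as the alkene became poorer in electrons. The ester group was thought to lower that accepting orbital, and the forecaster thought the methyl group would raise it. The forecaster expected the methoxycarbonyl member to have the lower barrier, and it guessed a definite size for the gap.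

Barriers are counted from the separated molecules; unless something else is named they are given in electronic energy, in the gas phase, at ωB97M-V/def2-TZVP//B3LYP-D3(BJ)/def2-SVP. The members are compared by their exo transition states, and the endo ones are left out. The blind forecast that the methoxycarbonyl member would have the lower barrier holds: the barrier in electronic energy above the separated molecules at ωB97M-V/def2-TZVP//B3LYP-D3(BJ)/def2-SVP in the gas phase for the methoxycarbonyl member, 11.3 kcal/mol, is lower than that for the methyl member, 13.2 kcal/mol. On the size of the gap, the blind forecast of 4.0 kcal/mol for the gap by which the methoxycarbonyl member would lie below the other, both barriers taken in electronic energy above the separated molecules at ωB97M-V/def2-TZVP//B3LYP-D3(BJ)/def2-SVP in the gas phase, came out 2.1 kcal/mol too large. With the group on C2 exchanged, the barrier in electronic energy above the separated molecules at ωB97M-V/def2-TZVP//B3LYP-D3(BJ)/def2-SVP in the gas phase of the methoxycarbonyl member lies 1.9 kcal/mol below that of the methyl member. A sceptic wants a second look at the same two reactions. Beside this stands a second pair of barriers: the barrier in electronic energy above the separated molecules at B3LYP-D3(BJ)/def2-SVP in the gas phase for the methoxycarbonyl member, 3.4 kcal/mol, is lower than that for the methyl member, 6.5 kcal/mol. And where does each step end? The reaction energy in electronic energy between the separate, relaxed molecules of the two sides at ωB97M-V/def2-TZVP//B3LYP-D3(BJ)/def2-SVP in the gas phase for the methyl member, -52.2 kcal/mol, is lower than that for the methoxycarbonyl member, -50.2 kcal/mol.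

Energies alone leave the transition states unopened. For those, the terms need fixing: the charges are IAO charges and the bond orders are of Wiberg's kind, in the IAO basis, at B3LYP-D3(BJ)/def2-SVP. How far along is each member when it reaches its saddle point? The transition state is early in both members, and the two members are about the same in the mean share of their change in bond order that the two forming bonds have made and the charge on N7, all at the transition state. What remains to compare is how the two forming bonds share the work. The bond that reaches the changed atom is N5-C2, and the other forming bond is N7-C8. Which of them has come further? For one member the calculation gives an answer: N7-C8 is further along than N5-C2 at the transition state of the methoxycarbonyl member. How evenly do the two bonds change in each member? The synchronicity at the transition state of the methyl member, 0.91, is larger than that at the transition state of the methoxycarbonyl member, 0.74.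

What charge does the changed atom carry? The charge on C2 at the transition state of the methyl member, -0.07 e, is more positive than that at the transition state of the methoxycarbonyl member, -0.18 e. The nitrogen bonding to it, N5, shows -0.26 e on N5 at the transition state of the methyl member and -0.24 e on N5 at the transition state of the methoxycarbonyl member. The other alkene carbon remains to be checked. The charge on C8 at the transition state of the methyl member, -0.28 e, is more negative than that at the transition state of the methoxycarbonyl member, -0.23 e. Does the charge on C8 at the transition state go along with the barrier?

In this pair the lower barrier in electronic energy above the separated molecules at ωB97M-V/def2-TZVP//B3LYP-D3(BJ)/def2-SVP in the gas phase goes with the less negative charge on C8 at the transition state.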